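Student: I have a barrier for this ring opening from one calculation; what does the same saddle point give at other levels?

Tutor: Begin with the bonds. In `C=[C:5]1[CH-:3][C@@H:9](C)[N@@H+:1]1N` the atoms N1, C5, C3 and C9 make up a four-membered ring. N1 carries a formal positive charge, a hydrogen and an amino group. C3 carries a formal negative charge. C9 bears a methyl group, and C5 bears a methylene group outside the ring. The product is the open chain `C=[C:5](/[CH:3]=[CH:9]\C)[NH:1]N`. To get there, N1-C9 breaks, and that is the only bond of the ring that is lost. C3-C9 rises to a double bond. N1 stays on C5, and both formal charges are gone in the drawn product. The whole step is `C=[C:5]1[CH-:3][C@@H:9](C)[N@@H+:1]1N>>C=[C:5](/[CH:3]=[CH:9]\C)[NH:1]N`.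

The saddle point and the minima on both sides of it were optimised at B3LYP-D3(BJ)/def2-SVP in the gas phase. Each of the other levels is a single point on those geometries. Two questions are open. How high is the climb out of the ring at the geometry's own level? And what do the two other levels give for the same climb?

A convention comes before any energy: unless something else is named, an energy here is an electronic energy at B3LYP-D3(BJ)/def2-SVP in the gas phase, and a barrier is counted from the minimum at the reactant end of the path.

For the opening of the ring, the calculation finds a barrier in electronic energy above the minimum at the reactant end of the path at B3LYP-D3(BJ)/def2-SVP in the gas phase that comes to 11.3 kcal/mol. Taking the other levels one by one, the same set of structures yields a barrier in electronic energy above the minimum at the reactant end of the path at M06-2X/def2-TZVP//B3LYP-D3(BJ)/def2-SVP in the gas phase that comes to 14.2 kcal/mol. The remaining level yields a barrier in electronic energy above the minimum at the reactant end of the path at ωB97M-V/def2-TZVP//B3LYP-D3(BJ)/def2-SVP in the gas phase that comes to 13.5 kcal/mol.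

Now the energy between the ring and the open chain. The geometry's own level has a -54.6 kcal/mol reaction energy in electronic energy between the minima at the two ends of the path at B3LYP-D3(BJ)/def2-SVP in the gas phase. Next stands a -52.9 kcal/mol reaction energy in electronic energy between the minima at the two ends of the path at M06-2X/def2-TZVP//B3LYP-D3(BJ)/def2-SVP in the gas phase. Then comes a -52.0 kcal/mol reaction energy in electronic energy between the minima at the two ends of the path at ωB97M-V/def2-TZVP//B3LYP-D3(BJ)/def2-SVP in the gas phase.

What is left is the size of each shift in the barrier against the geometry's own level, in the same order of levels. For this saddle point, going from B3LYP-D3(BJ)/def2-SVP to M06-2X/def2-TZVP//B3LYP-D3(BJ)/def2-SVP, in electronic energy in the gas phase, raises the barrier, counted from the minimum at the reactant end of the path, by 2.9 kcal/mol. Likewise, going from B3LYP-D3(BJ)/def2-SVP to ωB97M-V/def2-TZVP//B3LYP-D3(BJ)/def2-SVP, in electronic energy in the gas phase, raises the barrier, counted from the minimum at the reactant end of the path, by 2.2 kcal/mol.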